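`Fc1cc(F)cc([C@:4]23O[C@H:9]([CH:6]=[CH:7]2)[C:3](C(F)(F)F)=[C:2]3C(F)(F)F)c1>>Fc1cc(F)cc(-[c:4]2o[cH:9][cH:6][cH:7]2)c1.FC(F)(F)[C:3]#[C:2]C(F)(F)F`

`FC(F)(F)[C:3]1=[C:2](C(F)(F)F)[C@@H:4]2O[C@H:9]1[CH:6]=[CH:7]2>>FC(F)(F)[C:3]#[C:2]C(F)(F)F.o1[cH:4][cH:7][cH:6][cH:9]1`

The pair shown is made of two reactions of a single class: from left to right as drawn, a retro-Diels-Alder loss of an alkyne from a 7-oxanorbornadiene to a furan each time.

The 3,5-difluorophenyl member and the hydrogen member share one bicyclic skeleton on the left-hand side and one alkyne on the right-hand side. Each left-hand side is a single molecule: six carbon atoms form a ring, and one oxygen atom bridges two opposite ring carbons. Each right-hand side is two separate molecules: a five-membered furan ring and an alkyne with a trifluoromethyl group on each end. The bridgehead carbons are C4 and C9. C2 and C3 carry the trifluoromethyl groups, C2 being bonded to C4 and C3 to C9. C7 is bonded to C4 and C6 to C9, and C7 and C6 are joined by a double bond. Two bonds of the left-hand side are gone on the right-hand side: C4-C2 and C9-C3. C2 and C3 make up the alkyne, where C3-C2, a double bond on the left-hand side, is a triple bond. C4, C7, C6 and C9 form the furan ring with the oxygen atom: C4-C7 rises to a double bond, C6-C9 rises to a double bond, and C7-C6 drops to a single bond. The one group that is changed stands on C4, an atom whose bonds change: a 3,5-difluorophenyl ring in the 3,5-difluorophenyl member, a hydrogen atom in the hydrogen member. On the left-hand side the group sits on the bridgehead C4. On the right-hand side it sits on C4 as a furan ring carbon next to the oxygen atom.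

Lower means more negative or less positive, and a lower member is named only where the two differ by more than 1.0 kcal/mol; neither kind of energy has structures of its own: structures and harmonic frequencies are those of B3LYP-D3(BJ)/def2-SVP; the four reaction energies are computed at B3LYP-D3(BJ)/def2-SVP for the gas phase; for both members the reaction energy is taken between the separate, relaxed molecules of the two sides, right-hand side less left-hand side; each free energy is that of ideal gases at 1 atm and 298.15 K; both reactions split one molecule into two; the entropy gained with the new free motion enters only the free energy, with a minus sign. The reaction energies in electronic energy are 19.6 kcal/mol (the 3,5-difluorophenyl member) and 23.4 kcal/mol (the hydrogen member): a difference of 3.8 kcal/mol, and the 3,5-difluorophenyl member lies lower. The 3,5-difluorophenyl member has a reaction energy of 2.5 kcal/mol in free energy, the hydrogen member one of 7.7 kcal/mol: a difference of 5.2 kcal/mol, and the 3,5-difluorophenyl member lies lower. Subtracting the 3,5-difluorophenyl member's reaction energy from the hydrogen member's gives the energy of a formal exchange: the hydrogen member's reaction forwards, the 3,5-difluorophenyl member's backwards. The 3,5-difluorophenyl member's reaction energy shifts by -17.1 kcal/mol between electronic energy and free energy; the hydrogen member's shifts by -15.7 kcal/mol; the difference was +3.8 kcal/mol and becomes +5.2 kcal/mol: a change of 1.4 kcal/mol. Within the class (202 counted pairs from 157 reactions), a pair's difference changes by a median of 0.3 kcal/mol, against 15.3 kcal/mol for a reaction energy alone, both as sizes; in eight pairs out of ten the change is 1.3 kcal/mol or less; a lower member can be named in electronic energy in 108 pairs: in free energy the same member is lower in 94, the other in none, and the call is too close in 14; that count includes this pair. For one more pair from the class, the difference in electronic energy is kept as the estimate in free energy, with 1.3 kcal/mol either way covering eight cases out of ten; the lower member stays the lower in 94 of 108 pairs that can be ranked; for a single reaction energy the median shift is 15.3 kcal/mol, two times the difference's 0.3 kcal/mol or more; what is measured is the change of the kind of energy, not the error of the harmonic treatment. In this pair the difference changes by 1.4 kcal/mol, outside the rule's 1.3 kcal/mol; the ranking is the same both times: the 3,5-difluorophenyl member lies lower in electronic energy and in free energy.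

How often such an estimate holds was counted on some computed cases of the class; for further cases it may hold less often.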